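On the board we have two partners, and we start with what sits on the atoms that will react. In the azimine `C/[N:9]=[N+:6](\C)[N-:5]C(=O)C(F)(F)F`, N9 bears a methyl group, the central N6 bears a second methyl group and the formal positive charge, and N5 bears the formal negative charge and a trifluoroacetyl group. In the alkyne `Br[C:2]#[CH:3]`, C2 bears the bromine and C3 bears the one hydrogen. Written out, the step is `C/[N:9]=[N+:6](\C)[N-:5]C(=O)C(F)(F)F.Br[C:2]#[CH:3]>>C[N:9]1[N:6](C)[N:5](C(=O)C(F)(F)F)[CH:3]=[C:2]1Br`. The step drawn here, read from left to right, is a 1,3-dipolar cycloaddition of an azimine to an alkyne.

Let us read the drawing bond by bond. N9 joins C2 and N5 joins C3, so N9-C2 and N5-C3 are the two new bonds. The drawn product `C[N:9]1[C:2](Br)=[CH:3][N:5](C(=O)C(F)(F)F)[N:6]1C` holds a five-membered ring. In that ring N6 stands between N9 and N5, and C2 and C3 close the other side. The methyl groups stay on N9 and N6, the trifluoroacetyl group stays on N5, and the bromine stays on C2. As drawn, C2-C3 drops to a double bond and N9-N6 drops to a single bond.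

Now we walk the path from the reactant end toward the product end, and we fix how we count. What follows is electronic energy at B3LYP-D3(BJ)/def2-SVP in the gas phase wherever nothing else is named, with each barrier counted from the complex of the two partners. By bond order is meant the Wiberg bond order in the IAO basis. The path has a single stage.

Where on the path does the transition state lie? The transition state comes at 39% of the stretch of the path in which the bonds change. There our eyes go to N9 and C2, and to N5 and C3: 39% into the stretch of the path in which the bonds change, the electronic energy at B3LYP-D3(BJ)/def2-SVP in the gas phase stands at 13.7 kcal/mol above the complex of the two partners; N9-C2 is 2.19 Å long (bond order 0.31), N5-C3 is 2.17 Å long (0.30). How high is the barrier? The calculation gives a barrier in electronic energy above the complex of the two partners at B3LYP-D3(BJ)/def2-SVP in the gas phase that comes to 13.7 kcal/mol. Next to it stands a barrier in electronic energy above the complex of the two partners at ωB97M-V/def2-TZVP//B3LYP-D3(BJ)/def2-SVP in the gas phase that comes to 17.0 kcal/mol.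

How far have N9-C2 and N5-C3 come at the transition state? The two forming bonds have made 28% of their change in bond order at the transition state, on average: by that measure (under 40% early, over 60% late) it is early; where it lies on the way, in per cent of the stretch, is another measure. Which of the two is further on there? At the transition state, N5-C3 and N9-C2 are about equally far along. And along the whole stretch, do N9-C2 and N5-C3 change together or one after the other? Along the path N5-C3 and N9-C2 change together. At what point is each of them half changed? N9-C2 is half changed at 56% of the stretch of the path in which the bonds change, and N5-C3 is half changed at 55% of that stretch.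

Then we return to N9 and C2, and to N5 and C3: 97% into the stretch of the path in which the bonds change, the electronic energy at B3LYP-D3(BJ)/def2-SVP in the gas phase stands at 35.5 kcal/mol below the complex of the two partners; N9-C2 is 1.48 Å long (bond order 1.05), N5-C3 is 1.53 Å long (0.93). The point at 97% of that stretch is not the path's end: its energy stands 19.4 kcal/mol above the minimum at the product end of the path. The step comes with a -54.9 kcal/mol reaction energy in electronic energy between the minima at the two ends of the path at B3LYP-D3(BJ)/def2-SVP in the gas phase.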